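A trifluoromethyl group sits directly on a reacting carbon in each of the two molecules. In `FC(F)(F)[C:1]#[N+:6][O-:7]` it stands on C1, and C1 is triply bonded to N6, which carries the formal positive charge; N6 in turn is singly bonded to O7, which carries the formal negative charge. In `FC(F)(F)[C:8]1=[CH:5]CCCC1` it stands on C8, one end of the ring double bond. The other end of that double bond is C5, which bears a hydrogen. The ring is six-membered, and four methylene groups complete it. The whole change as drawn, with the same labels, is `FC(F)(F)[C:1]#[N+:6][O-:7].FC(F)(F)[C:8]1=[CH:5]CCCC1>>FC(F)(F)[C:1]1=[N:6][O:7][C@:8]2(C(F)(F)F)CCCC[C@H:5]12`.

As drawn, from left to right, this step is a 1,3-dipolar cycloaddition of a nitrile oxide to an alkene.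

Reading the two sides against each other, two bonds form: C1-C5 and O7-C8. C5-C8 drops to a single bond, and C1-N6, triple on the left, stands double on the right. N6 and O7 stay bonded to each other as drawn, and their formal charges are gone from the right-hand side. The product holds a new five-membered ring, fused to the six-membered ring through a shared carbon-carbon bond. C8 carries no hydrogen there, its four neighbours being O7, C5, a ring methylene group and the trifluoromethyl group. C5 keeps its hydrogen. What the drawing leaves open is the energy and the geometry on the way.

Unless something else is named, an energy here is an electronic energy at B3LYP-D3(BJ)/def2-SVP in the gas phase and a barrier is counted from the complex of the two partners. Bond orders are Wiberg bond orders in the IAO basis and charges are IAO charges. In the calculation, along the path the bonds change in one stage.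

Where does the transition state lie? The transition state comes at 28% of the stretch of the path in which the bonds change. And how far have the bond changes come at that point? Judged by how far the bond changes have come at the transition state, 26% on average (under 40% early, over 60% late), the transition state is early; the per cent of the stretch says where it lies on the way, which is another measure.

How high is the barrier to reach it? The calculation finds a barrier of 15.9 kcal/mol above the complex of the two partners, in electronic energy at B3LYP-D3(BJ)/def2-SVP in the gas phase. Beside it stands a barrier of 18.3 kcal/mol above the complex of the two partners, in electronic energy at ωB97M-V/def2-TZVP//B3LYP-D3(BJ)/def2-SVP in the gas phase.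

How long are C1-C5 and O7-C8 at the transition state, and what bond orders do they carry? 28% into the stretch of the path in which the bonds change, the electronic energy at B3LYP-D3(BJ)/def2-SVP in the gas phase stands at 15.9 kcal/mol above the complex of the two partners; C1-C5 is 2.18 Å long (bond order 0.31), O7-C8 is 2.45 Å long (0.18).

The atoms to watch stay C1, C5, O7 and C8. 97% into that stretch the energy stands at -26.0 kcal/mol; C1-C5 is 1.54 Å long (bond order 0.96), O7-C8 is 1.66 Å long (0.80). From the point at 97% of that stretch the energy has 14.0 kcal/mol yet to fall to the minimum at the product end of the path. The step has a -40.0 kcal/mol reaction energy between the minima at the two ends of the path, in electronic energy at B3LYP-D3(BJ)/def2-SVP in the gas phase. On the same geometries the more reliable ωB97M-V/def2-TZVP gives this step a reaction energy of -49.3 kcal/mol.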